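`O=[C:8]=[C:9](Cl)Cl.Clc1ccccc1C[C:4]#[CH:6]`

Bonds to make: C9-C4 and C8-C6, in `O=[C:8]=[C:9](Cl)Cl.Clc1ccccc1C[C:4]#[CH:6]>>O=[C:8]1[C:9](Cl)(Cl)[C:4](Cc2ccccc2Cl)=[CH:6]1`. C9-C8 drops to a single bond, and C6-C4 drops from triple to double. As drawn, from left to right, this step is a [2+2] cycloaddition of a ketene with an alkyne to a cyclobutenone.

Reading the atoms off the drawing: C8 is the ketene carbon that carries the oxygen, and C9 is the ketene carbon that carries both chlorines. C4 is the internal alkyne carbon, with the methylene that links it to the chlorinated benzene ring, and C6 is the terminal alkyne carbon with its hydrogen. So C9 ends up joined to C4, and C8 ends up joined to C6. The product has a four-membered ring. As drawn, the benzene ring and its chlorine stay untouched.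

What I want to pin down for my own use is what "the barrier" of this one saddle point actually is. How high does it stand? Counted from what? And how does the number move with the level of theory, with the geometries held fixed?

Here the level is ωB97M-V/def2-TZVP//B3LYP-D3(BJ)/def2-SVP in the gas phase, energies are told in electronic energy and a barrier is measured from the separated molecules, save where something else is named. Start with the two molecules kept apart. For this saddle point the calculation has a 13.9 kcal/mol barrier in electronic energy above the separated molecules at ωB97M-V/def2-TZVP//B3LYP-D3(BJ)/def2-SVP in the gas phase.

That is one zero. Two partners also settle into a complex, and that minimum sits at the reactant end of the path. The same saddle point carries a 19.1 kcal/mol barrier in electronic energy above the complex of the two partners at ωB97M-V/def2-TZVP//B3LYP-D3(BJ)/def2-SVP in the gas phase. Write both down, each with its zero, or the two get mixed up when I come back to this.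

How far apart do the two zeros lie with the energies taken at the level of the geometries? Counted from the complex of the two partners the barrier in electronic energy at B3LYP-D3(BJ)/def2-SVP in the gas phase is 8.0 kcal/mol higher than counted from the separated molecules. One caution: in a basis of this size each partner borrows the other's basis functions once the two are close, which lowers the complex and the transition state by a few kcal/mol against the separated molecules (basis-set superposition). Keep that remark with its own numbers.

Now hold the structures fixed and change only the method behind the energies. What does each method make of the same saddle point? Keeping the structures of the saddle point and of the minima on both sides as B3LYP-D3(BJ)/def2-SVP gave them, the barrier in electronic energy above the separated molecules in the gas phase is 7.2 kcal/mol at B3LYP-D3(BJ)/def2-SVP, 16.4 kcal/mol at B3LYP/6-31G(d), 5.8 kcal/mol at B3LYP-D3(BJ)/6-31G(d), 11.7 kcal/mol at M06-2X/6-31G(d) and 13.9 kcal/mol at ωB97M-V/def2-TZVP.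

Each of these goes in the notes with its name attached. Now the shifts, one at a time. To begin, set against B3LYP-D3(BJ)/def2-SVP, B3LYP/6-31G(d)//B3LYP-D3(BJ)/def2-SVP raises the barrier, counted from the separated molecules, by 9.2 kcal/mol; both barriers are in electronic energy in the gas phase. Next in the notes, set against B3LYP-D3(BJ)/def2-SVP, B3LYP-D3(BJ)/6-31G(d)//B3LYP-D3(BJ)/def2-SVP lowers the barrier, counted from the separated molecules, by 1.4 kcal/mol; both barriers are in electronic energy in the gas phase. And to close the list, set against B3LYP-D3(BJ)/def2-SVP, M06-2X/6-31G(d)//B3LYP-D3(BJ)/def2-SVP raises the barrier, counted from the separated molecules, by 4.5 kcal/mol; both barriers are in electronic energy in the gas phase.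

Where does the step lead? The step has a reaction energy that comes to -52.3 kcal/mol in electronic energy between the minima at the two ends of the path at ωB97M-V/def2-TZVP//B3LYP-D3(BJ)/def2-SVP in the gas phase. The same path has a reaction energy that comes to -53.2 kcal/mol in electronic energy between the minima at the two ends of the path at B3LYP-D3(BJ)/def2-SVP in the gas phase.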